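The reactant `C=[C:6]1[O:2][C:7](=O)[C@:8]1(C)CC#N` is a four-membered lactone. C6 carries an exocyclic methylene group and is bonded to the ring oxygen O2. C7 is the carbonyl carbon on the other side of O2, and C8 is a quaternary carbon bearing a methyl group and a cyanomethyl group. The step as drawn runs `C=[C:6]1[O:2][C:7](=O)[C@:8]1(C)CC#N>>C=[C:6]=[O:2].C[C:8](CC#N)=[C:7]=O`. The step drawn here, read from left to right, is a [2+2] cycloreversion of a 4-alkylidene beta-lactone to two ketenes. C8-C6 breaks and C7-O2 breaks. C8-C7 rises to a double bond, and O2-C6 rises to a double bond.

The forecaster reasoned that the gain of two cumulated pi systems and the opening of the four-membered ring should be set against the loss of two sigma bonds. It expected the fragmentation to be uphill. It also expected the two groups on the quaternary C8 to lower both the barrier and the reaction energy. The forecaster reasoned that breaking two bonds in one concerted event should demand a barrier above the reaction energy.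

How high the saddle point stands comes next. Barriers are counted from the reactant at its lowest located minimum; unless something else is named they are given in electronic energy, in the gas phase, at ωB97M-V/def2-TZVP//B3LYP-D3(BJ)/def2-SVP. The calculation finds a barrier in electronic energy above the reactant at its lowest located minimum at ωB97M-V/def2-TZVP//B3LYP-D3(BJ)/def2-SVP in the gas phase that comes to 50.0 kcal/mol. The blind forecast of 42.0 kcal/mol for the barrier in electronic energy above the reactant at its lowest located minimum at ωB97M-V/def2-TZVP//B3LYP-D3(BJ)/def2-SVP in the gas phase came out 8.0 kcal/mol too low.

The same saddle point can be quoted in other kinds of energy. With the zero-point term included, the step shows a barrier in electronic energy with zero-point energy above the reactant at its lowest located minimum at ωB97M-V/def2-TZVP//B3LYP-D3(BJ)/def2-SVP in the gas phase that comes to 47.2 kcal/mol. As an enthalpy, it has a barrier in enthalpy above the reactant at its lowest located minimum at ωB97M-V/def2-TZVP//B3LYP-D3(BJ)/def2-SVP in the gas phase that comes to 47.5 kcal/mol. The harmonic treatment yields a barrier in free energy (harmonic, 1 atm) above the reactant at its lowest located minimum at ωB97M-V/def2-TZVP//B3LYP-D3(BJ)/def2-SVP in the gas phase that comes to 46.9 kcal/mol. With the low modes treated after Grimme, the step has a barrier in free energy (low modes after Grimme, 1 atm) above the reactant at its lowest located minimum at ωB97M-V/def2-TZVP//B3LYP-D3(BJ)/def2-SVP in the gas phase that comes to 46.9 kcal/mol. The standard state of a free energy names the reference to which each species is referred, a fixed pressure for a gas and a fixed concentration for a dissolved species. On the molar standard state, the harmonic treatment yields a barrier in free energy (harmonic, 1 M) above the reactant at its lowest located minimum at ωB97M-V/def2-TZVP//B3LYP-D3(BJ)/def2-SVP in the gas phase that comes to 46.9 kcal/mol. The Grimme treatment on that state yields a barrier in free energy (low modes after Grimme, 1 M) above the reactant at its lowest located minimum at ωB97M-V/def2-TZVP//B3LYP-D3(BJ)/def2-SVP in the gas phase that comes to 46.9 kcal/mol.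

The geometries can also be kept while the level changes. Side by side, the barrier in electronic energy above the reactant at its lowest located minimum in the gas phase, always with the saddle point and the minima on both sides as optimised at B3LYP-D3(BJ)/def2-SVP, comes to 48.6 kcal/mol at B3LYP-D3(BJ)/def2-SVP, 48.4 kcal/mol at M06-2X/6-311+G(d,p), 53.6 kcal/mol at M06-2X/6-31G(d), 49.8 kcal/mol at ωB97X-D/6-311+G(d,p) and 50.0 kcal/mol at ωB97M-V/def2-TZVP. Taking each in turn, set against B3LYP-D3(BJ)/def2-SVP, M06-2X/6-311+G(d,p)//B3LYP-D3(BJ)/def2-SVP moves the barrier, counted from the reactant at its lowest located minimum, by 0.2 kcal/mol, which counts as about the same, both in electronic energy in the gas phase. Next, set against B3LYP-D3(BJ)/def2-SVP, M06-2X/6-31G(d)//B3LYP-D3(BJ)/def2-SVP raises the barrier, counted from the reactant at its lowest located minimum, by 5.0 kcal/mol, both in electronic energy in the gas phase. Finally, set against B3LYP-D3(BJ)/def2-SVP, ωB97X-D/6-311+G(d,p)//B3LYP-D3(BJ)/def2-SVP raises the barrier, counted from the reactant at its lowest located minimum, by 1.2 kcal/mol, both in electronic energy in the gas phase.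

Continuum media come last in this survey. Going from the gas phase to a conductor-like polarizable continuum model of acetonitrile at B3LYP-D3(BJ)/def2-SVP, in electronic energy, lowers the barrier, counted from the reactant at its lowest located minimum, by 3.7 kcal/mol, and going from the gas phase to the SMD (solvation model based on density) continuum model of acetonitrile at B3LYP-D3(BJ)/def2-SVP, in electronic energy, lowers the barrier, counted from the reactant at its lowest located minimum, by 3.4 kcal/mol. For the other medium, going from the gas phase to a conductor-like polarizable continuum model of toluene at B3LYP-D3(BJ)/def2-SVP, in electronic energy, lowers the barrier, counted from the reactant at its lowest located minimum, by 2.0 kcal/mol, and going from the gas phase to the SMD (solvation model based on density) continuum model of toluene at B3LYP-D3(BJ)/def2-SVP, in electronic energy, lowers the barrier, counted from the reactant at its lowest located minimum, by 1.2 kcal/mol.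

The step leads to two ketenes. The path ends with a 26.3 kcal/mol reaction energy in electronic energy between the minima at the two ends of the path at ωB97M-V/def2-TZVP//B3LYP-D3(BJ)/def2-SVP in the gas phase. The same minima show a 24.7 kcal/mol reaction energy in electronic energy between the minima at the two ends of the path at B3LYP-D3(BJ)/def2-SVP in the gas phase. The fragmentation carries a 31.3 kcal/mol reaction energy in electronic energy between the separate, relaxed molecules of the two sides at ωB97M-V/def2-TZVP//B3LYP-D3(BJ)/def2-SVP in the gas phase. The blind forecast of 18.0 kcal/mol for the reaction energy in electronic energy between the separate, relaxed molecules of the two sides at ωB97M-V/def2-TZVP//B3LYP-D3(BJ)/def2-SVP in the gas phase came out 13.3 kcal/mol too low.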